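`COC(=O)c1ccc(-c2cn[c:1]([N:8]=[N+:9]=[N-:4])[n:7]c2)cc1`

The reacting atoms lie on one edge of a pyrimidine ring: C1 carries an azide group through N8, with N9 as the central nitrogen and N4 as the terminal nitrogen of that group, and the ring nitrogen N7 is bonded directly to C1: `COC(=O)c1ccc(-c2cn[c:1]([N:8]=[N+:9]=[N-:4])[n:7]c2)cc1>>COC(=O)c1ccc(-c2cn[c:1]3[n:8][n:9][n:4][n:7]3c2)cc1`. As drawn, from left to right, this step is an azide-tetrazole ring closure. The azide group is drawn with two double bonds in its chain, a formal positive charge on N9 and a formal negative charge on N4. On its other side within the ring, C1 is bonded to a second ring nitrogen. The ring carbon para to C1 bears a benzene ring, and this benzene ring carries a methyl ester group para to the link between the two rings. Reactant and product are isomers. One bond forms, N7-N4, and it joins the terminal nitrogen of the azide group to the ring nitrogen next to C1. No bond breaks in the drawing. The new bond closes a five-membered ring of C1, N8, N9, N4 and N7, and this ring shares with the pyrimidine ring the edge between C1 and N7. C1-N8, drawn single in the reactant, and N9-N4, drawn double there, are both bonds of the new ring in the product. N7 has three ring neighbours in the product, and the product is drawn with no formal charges. As its zero a barrier has the reactant at its lowest located minimum; barriers are told in electronic energy, at B3LYP-D3(BJ)/def2-SVP; the geometries are those optimised in the gas phase, and a solvent model enters by single-point energies on them. This step's barrier stands at 25.0 kcal/mol in the gas phase and at 22.9 kcal/mol in a conductor-like polarizable continuum model of acetonitrile; the shift with the change of medium is -2.1 kcal/mol. In the class as counted, 414 steps, the shifts centre on a median of -1.2 kcal/mol, with eight of ten inside -1.8 kcal/mol to -0.5 kcal/mol; this step is one of the counted; it lies below that span. Where a further step of this class comes in, to get the barrier in the conductor-like model of acetonitrile, take 1.2 kcal/mol off the one in the gas phase; the margin on that is 0.7 kcal/mol, the span's greatest distance from the median; the margin is as wide as the shift scatters in the class and says nothing of a model's accuracy; the margin of this class is larger than half of its median shift (0.7 kcal/mol against 1.2 kcal/mol): in eight of ten counted steps the barrier shifts the same way, by -1.8 kcal/mol at one end and -0.5 kcal/mol at the other. Taking this step as the case, 25.0 kcal/mol less 1.2 kcal/mol is 23.8 kcal/mol, and the calculation in the conductor-like model of acetonitrile has 22.9 kcal/mol; the two lie 0.9 kcal/mol apart, outside the margin; without the 1.2 kcal/mol of the rule the gap is 2.1 kcal/mol.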